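`C/[N:6]=[C:4](\c1ccccc1Cl)[O:9][c:2]1ccccc1>>C[N:6]([C:4](c1ccccc1Cl)=[O:9])[c:2]1ccccc1`

`CCC/[C:4](=[N:6]\C)[O:9][c:2]1ccccc1>>CCC[C:4]([N:6](C)[c:2]1ccccc1)=[O:9]`

The two reactions drawn here belong to one class: read from left to right, each is a Chapman rearrangement.

The 2-chlorophenyl member and the propyl member share one reacting core. Each reactant is an imidate: C4 is joined by a double bond to N6, which carries a methyl group, and by a single bond to O9, which carries an unsubstituted phenyl ring through its ring carbon C2. In both reactions this phenyl ring passes from oxygen to nitrogen: C2-N6 forms and C2-O9 breaks. C4-N6 drops to a single bond, and O9-C4 rises to a double bond. The one group that differs is the third substituent on C4. In the 2-chlorophenyl member it is a benzene ring bonded to C4 through a ring carbon, with a chlorine atom on the adjacent ring position. In the propyl member it is an unbranched chain of three carbons, bonded to C4 through its terminal carbon. This group sits directly on C4, an atom at which no bond forms or breaks as drawn, and C4 stands next to both N6 and O9, the atoms at which the bonds to C2 form and break. Each product is a tertiary amide: N6 bears the methyl group, the phenyl ring and the carbonyl carbon C4, and O9 is the carbonyl oxygen. The group on C4 stays in place on the carbonyl carbon.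

Electronic energy and the level B3LYP-D3(BJ)/def2-SVP apply to every barrier here; which barrier is the lower is said only for gaps over 1.0 kcal/mol; either member's barrier starts from the reactant at its lowest located minimum; both media use one set of geometries, optimised in the gas phase.

In the gas phase one finds a barrier of 40.9 kcal/mol for the 2-chlorophenyl member and of 40.9 kcal/mol for the propyl member: the two are the same to the tenth, too close to call.

In a conductor-like polarizable continuum model of acetonitrile, the 2-chlorophenyl member has a barrier of 39.9 kcal/mol and the propyl member one of 38.8 kcal/mol; the gap is 1.1 kcal/mol, and the lower barrier is the propyl member's.

Going from the gas phase to the conductor-like model of acetonitrile, the barrier of the 2-chlorophenyl member moves by -1.0 kcal/mol, that of the propyl member by -2.1 kcal/mol: the gap (the propyl member's barrier less the 2-chlorophenyl member's) goes from 0.0 kcal/mol to -1.1 kcal/mol and so moves by 1.1 kcal/mol.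

Over 178 counted pairs, made of 132 reactions of this class, a single barrier moves by a median of 2.1 kcal/mol, the gap of a pair by a median of 0.7 kcal/mol, signs left aside; eight of ten gaps stay within 1.6 kcal/mol; 99 of the pairs have a gap that is called in the gas phase: in the conductor-like model of acetonitrile the order is kept in 77 of these, turned round in none and too close to call in 22; this pair is among those counted.

Where a further pair of the class comes in, the gap in the gas phase stands for the gap in the conductor-like model of acetonitrile, give or take 1.6 kcal/mol in eight cases of ten; the barriers themselves move at least twice as far: 2.1 kcal/mol in the median against 0.7 kcal/mol; these numbers leave aside how near the continuum model comes to the truth.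

This pair's own move of the gap, 1.1 kcal/mol, lies within the 1.6 kcal/mol that covers eight cases of ten; and an order that cannot be called in the gas phase is called in the conductor-like model of acetonitrile: the lower barrier is the propyl member's.

How often such an estimate holds was counted on some computed cases of the class; for further cases it may hold less often.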